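`C[O:7][C@@:8]1(COC(F)(F)F)[N:1]=[N:9]1>>C[O:7][C:8]COC(F)(F)F.[N:1]#[N:9]`

`CC(C)OC[C@@:8]1([O:7]C)[N:1]=[N:9]1>>CC(C)OC[C:8][O:7]C.[N:1]#[N:9]`

Read from left to right, both reactions drawn here are of one class: each is a loss of dinitrogen from a diazirine to a carbene.

The ring is common to the trifluoromethoxy member and the isopropoxy member: each reactant is a diazirine, with a three-membered ring of one carbon and two nitrogens. In both molecules, C8 is bonded to N1 and to N9, and a double bond joins N1 to N9. Outside the ring, C8 bears the methoxy group through O7, and it also bears a methylene carbon. In both reactions, C8-N1 breaks and C8-N9 breaks in the same step, and the drawing shows no new bond between atoms that were apart. N1-N9 is drawn double in the ring and triple in the product.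

The one group that differs stands on the methylene carbon: trifluoromethoxy in the trifluoromethoxy member, isopropoxy in the isopropoxy member. It therefore sits on the neighbour of C8, an atom outside the ring, and is further off from N1 and N9. Each reaction gives two products. One is dinitrogen, made up of N1 and N9. The other is a carbene whose carbene centre is C8, which carries the methoxy group and the methylene carbon with its group.

Both levels use one set of geometries, optimised at B3LYP-D3(BJ)/def2-SVP; which barrier is the lower is said only for gaps over 1.0 kcal/mol; for either member a barrier is the height above the reactant at its lowest located minimum; all barriers here are electronic energies in the gas phase.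

At B3LYP-D3(BJ)/def2-SVP the barrier is 24.3 kcal/mol for the trifluoromethoxy member and 25.3 kcal/mol for the isopropoxy member, a gap of 1.0 kcal/mol: too close to call.

At ωB97M-V/def2-TZVP, the trifluoromethoxy member has a barrier of 26.4 kcal/mol and the isopropoxy member one of 27.8 kcal/mol: the trifluoromethoxy member has the lower barrier, by 1.4 kcal/mol.

Going from B3LYP-D3(BJ)/def2-SVP to ωB97M-V/def2-TZVP, the barrier of the trifluoromethoxy member moves by +2.1 kcal/mol, that of the isopropoxy member by +2.5 kcal/mol; the isopropoxy member's barrier less the trifluoromethoxy member's makes a gap of +1.0 kcal/mol before the change and of +1.4 kcal/mol after, a move of 0.4 kcal/mol.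

Among 102 counted pairs that 78 reactions of the class form, a barrier's move has a median size of 0.6 kcal/mol, a gap's move one of 0.6 kcal/mol, and eight of ten gaps move by no more than 1.2 kcal/mol; among the 60 pairs with a called gap at B3LYP-D3(BJ)/def2-SVP the order is the same at ωB97M-V/def2-TZVP for 58, the other way round for none and too close to call for 2; this pair is one of those counted.

As for a further pair of this class, the gap at ωB97M-V/def2-TZVP is usually found within 1.2 kcal/mol of the gap at B3LYP-D3(BJ)/def2-SVP; a barrier's own median move, 0.6 kcal/mol, does not exceed a gap's 0.6 kcal/mol; these numbers are on the change of level alone, not on how true either level is.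

For this pair the gap's move is 0.4 kcal/mol: within the 1.2 kcal/mol that covers eight cases of ten; and an order that cannot be called at B3LYP-D3(BJ)/def2-SVP is called at ωB97M-V/def2-TZVP: the lower barrier is the trifluoromethoxy member's.

How often such an estimate holds was counted on some computed cases of the class; for further cases it may hold less often.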